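Notes to self on `C[OH:2].[H]/N=[C:9](\C)[CH:5](C)C>>C[CH2:5]C.[H]/N=[C:9](\C)[O:2]C`.

The forecaster thought of a four-center exchange at first sight of the structures. Partner A is `C[OH:2]`, which bears O2 and H2, and partner B is `[H]/N=[C:9](\C)[CH:5](C)C`, which bears C5 and C9. Reading the drawing: C9 carries the imine nitrogen, a methyl group and C5, and C5 carries two methyl groups and its own hydrogen. O2 carries a methyl group and H2. Two bonds break, O2-H2 and C5-C9. Two bonds form, C9-O2 and C5-H2. The products are `C[CH2:5]C`, which holds C5 and H2, and `[H]/N=[C:9](\C)[O:2]C`, which holds C9 and O2.

The forecaster pictured C9-O2 as still long at the transition state. O2-H2 should be stretched well beyond its normal length with H2 sitting between O2 and C5. The forecaster judged that the carbon-carbon and oxygen-hydrogen bonds lost would roughly balance the carbon-hydrogen and conjugated carbon-oxygen bonds gained. Neither end should be strongly favoured. The transition state should therefore sit near the middle of the path. The forecaster reasoned that hydrogen transfer onto carbon through four centers would be poorly suited to orbital overlap. The forecaster argued that a strong nonpolar C5-C9 bond would get no help from leaving-group polarity. The forecaster concluded that the barrier should be of the order typical for uncatalysed four-center metathesis of strong single bonds.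

Now the energies. Unless something else is named, an energy here is an electronic energy at ωB97M-V/def2-TZVP on geometries from B3LYP-D3(BJ)/def2-SVP in the gas phase, and a barrier is counted from the complex of the two partners. For the height of the climb, on the geometries optimised at B3LYP-D3(BJ)/def2-SVP, the saddle point's and those of the minima on both sides, the barrier in electronic energy above the complex of the two partners in the gas phase comes to 81.7 kcal/mol at B3LYP-D3(BJ)/def2-SVP, 87.1 kcal/mol at M06-2X/def2-TZVP and 87.3 kcal/mol at ωB97M-V/def2-TZVP. The blind forecast of 62.0 kcal/mol for the barrier in electronic energy above the complex of the two partners at ωB97M-V/def2-TZVP//B3LYP-D3(BJ)/def2-SVP in the gas phase lies 25.3 kcal/mol under the calculated value.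

Next, the cost of deforming each molecule into its saddle-point shape. The electronic distortion energy of partner B at B3LYP-D3(BJ)/def2-SVP in the gas phase, 55.4 kcal/mol, is larger than that of partner A, 32.3 kcal/mol. Against that stands an electronic interaction energy of -13.7 kcal/mol between the two distorted partners at the transition state at B3LYP-D3(BJ)/def2-SVP in the gas phase. From one end of the path to the other, the step has a reaction energy in electronic energy between the minima at the two ends of the path at ωB97M-V/def2-TZVP//B3LYP-D3(BJ)/def2-SVP in the gas phase that comes to -7.4 kcal/mol. At this level and between these minima, the step is more downhill than the rough balance that the forecaster expected.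

Now the frontier orbitals of the two partners. The gap from the HOMO of partner B to the LUMO of partner A at B3LYP-D3(BJ)/def2-SVP, 8.3 eV, is larger than the gap from the HOMO of partner A to the LUMO of partner B at B3LYP-D3(BJ)/def2-SVP, 7.4 eV.

On to the geometry, one bond at a time. Start with the bond that joins the two partners through oxygen: the optimised structure has C9-O2 at 1.84 Å at the transition state, on the way to C9-O2 at 1.35 Å at the product end of the path. The blind forecast of 1.85 Å for C9-O2 at the transition state is 0.01 Å longer than the calculated value and counts as a hit.

The bond that H2 leaves starts from O2-H2 at 0.97 Å at the reactant end of the path and stands at O2-H2 at 1.28 Å at the transition state. The forecast of 1.25 Å for O2-H2 is 0.03 Å shorter than the calculated value and counts as a hit.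

That leaves the other two bonds. The new bond to H2 stands at C5-H2 at 1.37 Å and ends at C5-H2 at 1.10 Å at the product end of the path. The carbon-carbon bond starts from C5-C9 at 1.52 Å at the reactant end of the path and reaches C5-C9 at 2.12 Å at the transition state.

What moves at the saddle point? The calculation finds a single imaginary frequency of 1635i cm-1. Of the stretching of the four forming and breaking bonds in the imaginary mode, O2-H2 makes up 50%, and of the stretching of the four forming and breaking bonds in the imaginary mode, C5-H2 makes up 49%.

Now the electronic side of the same structure. Bond orders are Wiberg bond orders in the IAO basis and charges are IAO charges, at B3LYP-D3(BJ)/def2-SVP. Among the bond orders, the bond order of C9-O2 at the transition state, 0.42, is larger than that of C5-H2, 0.35, and the bond order of O2-H2 at the transition state, 0.33, and that of C5-C9, 0.36, are about the same.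

Charges next, each atom beside its starting value. At the carbon that takes the oxygen, the calculation pairs 0.20 e on C9 at the reactant end of the path with 0.31 e on C9 at the transition state. At the carbon that takes the hydrogen, the pairing is -0.10 e on C5 at the reactant end of the path with -0.22 e on C5 at the transition state. Between the two molecules, partner A has taken up 0.03 e of charge at the transition state, and partner B has given up 0.03 e of charge at the transition state.

Last question: how far along is the whole thing at the saddle point? On the forming side, C9-O2 has made 39% of its change in bond order at the transition state, and C5-H2 has made 37% of its change in bond order. On the breaking side, O2-H2 has made 62% of its change in bond order, and C5-C9 has made 63% of its change in bond order. The four forming and breaking bonds have made 50% of their change in bond order on average, with a synchronicity of 0.84 at the transition state. The blind forecast that the transition state would be central holds: the transition state is central.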